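The step as drawn is `C[c:9]1[n:3][n:4][n:6](Cc2ccccc2)[n:2]1>>C[C:9]#[N+:2][N-:6]Cc1ccccc1.[N:3]#[N:4]`: a methyl group sits on C9 of the tetrazole ring, and a benzyl group sits on N6. As drawn, from left to right, this step is a loss of dinitrogen from a 2-substituted tetrazole to a nitrile imine. The reactant `C[c:9]1[n:3][n:4][n:6](Cc2ccccc2)[n:2]1` is a five-membered ring of one carbon and four nitrogen atoms, closed in the order C9, N3, N4, N6, N2. N6 is joined through the benzyl methylene carbon to the phenyl ring, while N2, N3 and N4 carry no substituent, and the drawing places no formal charge anywhere in this molecule. Two ring bonds break: C9-N3 and N6-N4. No new pair of atoms is bonded on the product side. N3 and N4, bonded only to each other, make up the dinitrogen `N#N`, which is drawn with a triple bond between them. The other product, `C[C:9]#[N+:2][N-:6]Cc1ccccc1`, is an open chain running from C9 through N2 to N6. In this chain C9 and N2 are joined by a triple bond, and N2 and N6 by a single bond. The drawing gives N2 a formal positive charge and N6, the atom bearing the benzyl group, a formal negative charge. Only the level of the energy changes: the geometries are those of B3LYP-D3(BJ)/def2-SVP; a reaction energy is the difference between the separate, relaxed molecules of the two sides; the energies are electronic, in the gas phase. For this step the calculation gives a reaction energy of 24.4 kcal/mol at M06-2X/def2-TZVP and of 28.1 kcal/mol at ωB97M-V/def2-TZVP: a shift of +3.7 kcal/mol. Within the class, over 274 counted steps, the median shift is +3.6 kcal/mol, with eight of ten between +3.0 kcal/mol and +5.4 kcal/mol; among those counted, this step lies inside that span. For a further step of this class, add 3.6 kcal/mol to the value at M06-2X/def2-TZVP, and the result estimates its reaction energy at ωB97M-V/def2-TZVP, allowing 1.8 kcal/mol, as far as that span reaches from the median; such a margin covers the move from one level to the other and says nothing of the error left at the second. On this step: 24.4 kcal/mol plus 3.6 kcal/mol gives 28.0 kcal/mol, where ωB97M-V/def2-TZVP gives 28.1 kcal/mol, 0.1 kcal/mol away, inside the margin.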